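Which bonds have to be made and broken in `COc1ccc([CH:1]=[N+:8]=[N-:2])cc1.FC(F)(F)[C:4]#[CH:6]>>COc1ccc([C@H:1]2[N:8]=[N:2][CH:6]=[C:4]2C(F)(F)F)cc1`?

As drawn, from left to right, this step is a 1,3-dipolar cycloaddition of a diazo compound to an alkyne.

Two bonds form, C1-C4 and N2-C6, each joining an atom of one molecule to an atom of the other. No bond breaks outright. C1-N8 drops to a single bond, and C4-C6 drops from a triple to a double bond. N8-N2 is drawn as a double bond on both sides of the arrow.

What are the two molecules? One, `COc1ccc([CH:1]=[N+:8]=[N-:2])cc1`, is a diazo compound whose chain runs C1, N8, N2. C1 carries one hydrogen and a benzene ring, and that ring bears a methoxy group para to C1. N8, the middle atom of the chain, has a formal positive charge, and N2, its end atom, has a formal negative charge. The other, `[CH:6]#[C:4]C(F)(F)F`, is a terminal alkyne: C6 carries one hydrogen and C4 carries the trifluoromethyl group.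

Which ends meet? The carbon end of the diazo chain, C1, bonds to C4, the alkyne carbon with the trifluoromethyl group. The nitrogen end, N2, bonds to C6, the alkyne carbon with the hydrogen.

What is new in `COc1ccc([C@H:1]2[N:8]=[N:2][CH:6]=[C:4]2C(F)(F)F)cc1`? A five-membered ring closes through C1, N8, N2, C6 and C4, and the formal charges are gone. The ring holds two double bonds, N8-N2 and C4-C6. C1 now bears its hydrogen, the benzene ring, N8 and C4, and is drawn as a stereocentre.

Geometries from B3LYP-D3(BJ)/def2-SVP; on them electronic energies in the gas phase, barriers from the separated molecules.

This step's barrier is 5.4 kcal/mol at B3LYP-D3(BJ)/def2-SVP and 9.2 kcal/mol at ωB97M-V/def2-TZVP: it moves by +3.8 kcal/mol. The 226 steps of its class computed alike show +3.7 kcal/mol in the median for that change, eight of ten between +2.8 kcal/mol and +6.4 kcal/mol: this step lies inside that span. In eight of ten or more of these steps the class's median, added to the barrier at B3LYP-D3(BJ)/def2-SVP, gave the barrier at ωB97M-V/def2-TZVP to within 2.7 kcal/mol: on a next step of the class computed alike allow for that much. Held against this step: the sum, 9.1 kcal/mol, lies 0.1 kcal/mol from the barrier at ωB97M-V/def2-TZVP, 9.2 kcal/mol: inside the allowance.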